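The difluoromethyl member: `C[B:8](C)[O:1][C:4](C(F)F)=[CH2:5].[CH2:9]=[O:3]>>C[B:8](C)[O:3][CH2:9][CH2:5][C:4](C(F)F)=[O:1]`

The 3-fluorophenyl member: `C[B:8](C)[O:1][C:4](c1cccc(F)c1)=[CH2:5].[CH2:9]=[O:3]>>C[B:8](C)[O:3][CH2:9][CH2:5][C:4](c1cccc(F)c1)=[O:1]`

One class holds both reactions shown: taken from left to right as drawn, either one is an aldol addition of a boron enolate to an aldehyde over a ring of six in which boron passes from the enolate's oxygen to the aldehyde's.

One group separates the two reactions, the one on C4: a difluoromethyl group in the difluoromethyl member, a 3-fluorophenyl ring in the 3-fluorophenyl member. On the left-hand side of each stand two molecules. One is the boron enolate, where C4 is double-bonded to the methylene carbon C5 and single-bonded to O1, and O1 carries B8 with its two methyl groups. The other is formaldehyde, with its double bond between C9 and O3. On the right-hand side stands one open-chain molecule: B8 on O3, O3 on C9, C9 on C5, C5 on C4, and C4 a ketone carbon with O1 as its carbonyl oxygen. Two bonds are new there, C5-C9 and B8-O3. One bond is gone, O1-B8. Between atoms that stay bonded, C4-O1 rises to a double bond, C5-C4 drops to a single bond and O3-C9 drops to a single bond. The changed group is bonded directly to C4 on both sides, on an atom whose bonds change. In the difluoromethyl member the carbon bonded to C4 bears the two fluorines. In the 3-fluorophenyl member a ring carbon is bonded to C4, and the fluorine stands further off, on the ring two carbons along from that carbon.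

Either member's reaction energy is a difference between the separate, relaxed molecules of the two sides: right-hand side less left-hand side; the reaction energies compared are electronic ones, from the single level B3LYP-D3(BJ)/def2-SVP; which member has the lower, that is the more negative, reaction energy is said only for differences above 1.0 kcal/mol; the structures of reactants and products were optimised once, in the gas phase, and both media use them.

For the reaction energy in the gas phase the calculation returns -32.7 kcal/mol for the difluoromethyl member and -36.7 kcal/mol for the 3-fluorophenyl member, so that the 3-fluorophenyl member lies 4.0 kcal/mol lower.

In a conductor-like polarizable continuum model of acetonitrile the reaction energy of the difluoromethyl member is -31.6 kcal/mol and that of the 3-fluorophenyl member -36.0 kcal/mol; the difference comes to 4.4 kcal/mol, and the lower value belongs to the 3-fluorophenyl member.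

On paper, the 3-fluorophenyl member's reaction forwards and the difluoromethyl member's backwards add up to an exchange, whose energy is the 3-fluorophenyl member's reaction energy less the difluoromethyl member's.

Putting the conductor-like model of acetonitrile in place of the gas phase shifts the difluoromethyl member's reaction energy by +1.1 kcal/mol and the 3-fluorophenyl member's by +0.7 kcal/mol; that takes the difference from -4.0 kcal/mol to -4.4 kcal/mol: a change of 0.4 kcal/mol.

For 43 counted pairs from 38 reactions of the class, 0.5 kcal/mol is the median size of a difference's change, 0.8 kcal/mol that of a reaction energy's shift; in eight pairs out of ten the change is 1.0 kcal/mol or less; for the 29 pairs that can be ranked in the gas phase, the ranking in the conductor-like model of acetonitrile is the same in 27, reversed in none and too close to call in 2; this pair was itself counted for the class.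

For one more pair from the class, no correction is applied: the difference in the gas phase is taken over in the conductor-like model of acetonitrile, and eight times out of ten that misses by 1.0 kcal/mol or less; in 27 of the 29 ranked pairs the lower member stays the same; one reaction energy alone shifts by 0.8 kcal/mol in the median, more than the 0.5 kcal/mol of a difference but short of double; whether the continuum model is right in itself, these counts do not say.

Held against that rule, this pair's difference changes by 0.4 kcal/mol, within the rule's 1.0 kcal/mol; the ranking is the same both times: the 3-fluorophenyl member lies lower in the gas phase and in the conductor-like model of acetonitrile.

How often such an estimate holds was counted on some computed cases of the class; for further cases it may hold less often.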